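I start with the bonds in `C[C:5]1=[CH:1][C:3](=O)[C@:8]1(C)C(F)(F)F>>C/[C:5]([CH:1]=[C:3]=O)=[C:8](\C)C(F)(F)F`. C3-C8 breaks. C3-C1 rises to a double bond. C5-C8 rises to a double bond. C1-C5 drops to a single bond. That is the whole list, and it holds no bond between atoms that were apart. The reactant has a four-membered ring, and the product has none. C3 keeps its oxygen. C5 keeps its methyl group. C8 keeps its methyl group and its trifluoromethyl group.

As drawn, from left to right, this step is an electrocyclic ring opening of a cyclobutenone to a vinylketene.

So I have one step and one saddle point to deal with. How high is that saddle point? Does it have one barrier or several? Which kind of energy goes with which number? How far apart do those numbers stand? I take them one kind at a time, beginning with the bare energy.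

I fix the convention now: what follows is electronic energy at ωB97M-V/def2-TZVP on geometries from B3LYP-D3(BJ)/def2-SVP in the gas phase wherever nothing else is named, with each barrier counted from the reactant at its lowest located minimum.

In the calculation the saddle point stands at a barrier in electronic energy above the reactant at its lowest located minimum at ωB97M-V/def2-TZVP//B3LYP-D3(BJ)/def2-SVP in the gas phase that comes to 30.3 kcal/mol. That is my starting number.

Now I bring in zero-point energy. Going from electronic energy to electronic energy with zero-point energy at B3LYP-D3(BJ)/def2-SVP in the gas phase lowers the barrier, counted from the reactant at its lowest located minimum, by 1.8 kcal/mol. On the single-point energies, I write down a barrier in electronic energy with zero-point energy above the reactant at its lowest located minimum at ωB97M-V/def2-TZVP//B3LYP-D3(BJ)/def2-SVP in the gas phase that comes to 28.5 kcal/mol.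

Enthalpy is my next stop. Going from electronic energy to enthalpy at B3LYP-D3(BJ)/def2-SVP in the gas phase lowers the barrier, counted from the reactant at its lowest located minimum, by 1.8 kcal/mol. I note a barrier in enthalpy above the reactant at its lowest located minimum at ωB97M-V/def2-TZVP//B3LYP-D3(BJ)/def2-SVP in the gas phase that comes to 28.6 kcal/mol.

Then comes free energy, with every mode treated as harmonic. Going from electronic energy to free energy (harmonic, 1 atm) at B3LYP-D3(BJ)/def2-SVP in the gas phase lowers the barrier, counted from the reactant at its lowest located minimum, by 2.1 kcal/mol. The computed climb comes out as a barrier in free energy (harmonic, 1 atm) above the reactant at its lowest located minimum at ωB97M-V/def2-TZVP//B3LYP-D3(BJ)/def2-SVP in the gas phase that comes to 28.3 kcal/mol.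

I keep free energy and change one thing, the treatment of the low modes. Going from electronic energy to free energy (low modes after Grimme, 1 atm) at B3LYP-D3(BJ)/def2-SVP in the gas phase lowers the barrier, counted from the reactant at its lowest located minimum, by 2.0 kcal/mol. My entry for this kind is a barrier in free energy (low modes after Grimme, 1 atm) above the reactant at its lowest located minimum at ωB97M-V/def2-TZVP//B3LYP-D3(BJ)/def2-SVP in the gas phase that comes to 28.4 kcal/mol.

One setting remains. The standard state of a free energy for dissolved species is the reference concentration to which that free energy refers. I apply that reference to the harmonic case and write down a barrier in free energy (harmonic, 1 M) above the reactant at its lowest located minimum at ωB97M-V/def2-TZVP//B3LYP-D3(BJ)/def2-SVP in the gas phase that comes to 28.3 kcal/mol. I apply it to the other treatment of the low modes and note a barrier in free energy (low modes after Grimme, 1 M) above the reactant at its lowest located minimum at ωB97M-V/def2-TZVP//B3LYP-D3(BJ)/def2-SVP in the gas phase that comes to 28.4 kcal/mol.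

That finishes the barriers, one saddle point under each of its names. Where does the step lead? It leads to `C/C(C=C=O)=C(\C)C(F)(F)F`. The geometry method alone gives a reaction energy in electronic energy between the minima at the two ends of the path at B3LYP-D3(BJ)/def2-SVP in the gas phase that comes to 4.4 kcal/mol. The step ends on a reaction energy in electronic energy between the minima at the two ends of the path at ωB97M-V/def2-TZVP//B3LYP-D3(BJ)/def2-SVP in the gas phase that comes to 6.5 kcal/mol.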